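Which bonds change in the step `CN1[CH2:3][CH:6]=[C:2](c2ncco2)[CH2:9]1>>Cn1[cH:3][cH:6][c:2](-c2ncco2)[cH:9]1.[H][H]`, and how high is its barrier?

H3-H9 forms, H3-C3 breaks and C9-H9 breaks, so one bond is made and two are lost. Three further bonds change order: C3-C6 rises to a double bond, C2-C9 rises to a double bond, and C6-C2 drops to a single bond.

The reactant `CN1[CH2:3][CH:6]=[C:2](c2ncco2)[CH2:9]1` shows where these bonds sit. Its central ring has five atoms, one nitrogen and four carbons. The nitrogen carries a methyl group and is bonded to C3 and C9. C3 is bonded to C6, C9 is bonded to C2, and C6-C2 is the one double bond of this ring as drawn. C3 and C9 each carry two hydrogens, C6 carries one, and C2 carries none. C2 bears an oxazole ring, attached through the carbon that lies between the oxazole nitrogen and the oxazole oxygen.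

H3 stands on C3 and H9 stands on C9, so the two hydrogens that leave sit on the two carbons flanking the nitrogen, one on each. They leave the ring as one molecule of dihydrogen, `[H][H]`.

The other product is `Cn1[cH:3][cH:6][c:2](-c2ncco2)[cH:9]1`, a pyrrole with the same five ring atoms. Its methyl group stays on the nitrogen and the oxazole ring stays on C2. C3 and C9 each keep one hydrogen. The central ring as drawn now holds two double bonds, where the reactant has one.

Atom by atom, C3 gives up H3 and takes a double bond to C6, while C9 gives up H9 and takes a double bond to C2. C6 and C2 remain joined by a single bond. The methyl group and the oxazole ring have no bond among the changes, so the whole change lies at four ring carbons and two hydrogens.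

No structure was relaxed in a solvent: each number there rests on single points at the gas-phase geometries and is set against the gas phase; energies are electronic, at B3LYP-D3(BJ)/def2-SVP, the barrier counted from the minimum at the reactant end of the path; 0.5 kcal/mol or less counts as about the same. For this step the calculation finds a barrier of 45.7 kcal/mol in the gas phase. The conductor-like model lowers the barrier by 1.0 kcal/mol in acetonitrile and lowers it by 0.6 kcal/mol in toluene. SMD lowers the barrier by 0.8 kcal/mol in acetonitrile and lowers it by 0.2 kcal/mol in toluene: the second counts as about the same as in the gas phase. For each solvent the two continuum models, the conductor-like one and SMD, give barriers within 0.5 kcal/mol of each other. By charge is meant the IAO charge.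

The named atoms are the ring carbons C3, C6, C2 and C9 and the hydrogens H3 and H9: H3-H9 forms, H3-C3 and C9-H9 break, C3-C6 and C2-C9 each rise to a double bond, and C6-C2 drops to a single bond.

Signs aside, the named atoms bear 0.22 e less charge at the transition state than at the reactant end of the path. Take the 7,221 steps computed alike whose named atoms bear over 0.10 e less charge, signs aside, at the transition state: in every 100 of them acetonitrile in the conductor-like model lowers the barrier in 31, leaves it about the same in 37 and raises it in 32; this step is among the 31 with the lower barrier; in SMD acetonitrile lowers this step's barrier.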